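How high is the barrier of the step drawn here, and which of its two new bonds is the shorter at the transition state? The reaction: `n1c(C(Cl)(Cl)Cl)nc2ccccc2c1NC(C)(C)[C:7]#[CH:3].C1CCCC([N:6]=[N+:8]=[N-:5])C1>>[n:6]1([c:7]([cH:3][n:5][n:8]1)C(C)(Nc1c2c(nc(C(Cl)(Cl)Cl)n1)cccc2)C)C1CCCCC1`. The reaction is a cycloaddition of an azide to a terminal alkyne that gives the 1,5-triazole.

What can be read from the drawing comes first. In the substrate, C3 and C7 are the two alkyne carbons. C3 carries a hydrogen. C7 carries a carbon with two methyl groups and a nitrogen bearing one hydrogen, and that nitrogen joins a fused ring system with two ring nitrogens. Between those ring nitrogens stands a carbon with a trichloromethyl group. In the cyclohexyl azide, N6 carries the cyclohexyl ring, N8 is the central nitrogen with a formal positive charge, and N5 is the outer nitrogen with a formal negative charge. The bond C3-N5 forms, and the bond C7-N6 forms. The product holds a new five-membered ring, in which C7 and N6 are neighbours and each bears its substituent. The neural network potential OrbMol v2 yielded structures and energies. The potential was built to copy ωB97M-V/def2-TZVPD. Energies and geometries both include a correction from a small network trained on like steps at the potential's target DFT level.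

The drawing gives no distances, and a sceptic asks for them. Do the two new bonds have the same length at the saddle point? C7-N6 in the transition structure, 2.21 Å, is longer than C3-N5, 2.07 Å. For scale, the product has C3-N5 at 1.35 Å at the path's end and a C7-N6 distance of 1.36 Å at the path's end.

Distances say how close the atoms are. What do they say of the bonding? Here, charges and Wiberg bond orders were computed with GFN2-xTB. The calculation assigns the new bonds a bond order of 0.31 for C3-N5 in the transition state and a bond order of 0.23 for C7-N6. What of the bond drawn triple in the substrate? The saddle point has a bond order of 2.57 for C3-C7. And the two bonds drawn double in the azide chain? They appear with a bond order of 1.47 for N6-N8 and a bond order of 2.06 for N8-N5.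

Does charge move between the two molecules, and in which sense? The substrate has given up electron density at the transition state, and the cyclohexyl azide has taken up electron density at the saddle point.

Now the energy, which no drawing supplies. The scale is gas-phase electronic energy, from the complex of both partners. How high is the climb? The calculation arrives at a 25.8 kcal/mol barrier. And where does the product lie? This step has an energy change of -66.9 kcal/mol between the two end minima. The start is one located arrangement of the partners, in one conformer, which need not be the lowest.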